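Student: When someone quotes a barrier for this ring closure, how does that number depend on the level named beside it?

Tutor: Start with the bonds, read from the labelled reaction `COC(OC)/[CH:5]=[CH:2]/[CH:8]=[CH:9]\[CH:6]=[CH2:7]>>COC(OC)[C@@H:5]1[CH2:7][CH:6]=[CH:9][CH:8]=[CH:2]1`. One bond has to be made: C7-C5 forms, joining the terminal methylene carbon C7 to C5, the carbon next to the one that bears the two methoxy groups. No bond of the chain breaks as drawn. The three double bonds of the open triene `[CH2:7]=[CH:6]/[CH:9]=[CH:8]\[CH:2]=[CH:5]\C(OC)OC` each give something up: C7-C6 drops to a single bond, C9-C8 drops to a single bond, and C2-C5 drops to a single bond. The two single bonds between them take it over: C6-C9 rises to a double bond and C8-C2 rises to a double bond. C7 and C5 are the two ends of a chain of six carbons, so the product `COC(OC)[C@H:5]1[CH:2]=[CH:8][CH:9]=[CH:6][CH2:7]1` holds a six-membered ring with two double bonds, and C5 becomes a stereocentre carrying the dimethoxymethyl group.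

Now to what you asked. The saddle point and the minima on both sides were optimised at B3LYP-D3(BJ)/def2-SVP in the gas phase, and every other level is a single point on those structures. What stays open is this: how high is the climb at the geometry's own level, what does each other level make of it, and how does the reaction energy come out in each case?

A convention comes before any energy: unless something else is named, an energy here is an electronic energy at B3LYP-D3(BJ)/def2-SVP in the gas phase, and a barrier is counted from the reactant at its lowest located minimum. For the closure of the ring the calculation finds a barrier in electronic energy above the reactant at its lowest located minimum at B3LYP-D3(BJ)/def2-SVP in the gas phase that comes to 26.9 kcal/mol. The product side comes with a reaction energy of -17.2 kcal/mol in electronic energy between the separate, relaxed molecules of the two sides at B3LYP-D3(BJ)/def2-SVP in the gas phase.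

Keep the name of the method and change the basis set. As for the climb, going from B3LYP-D3(BJ)/def2-SVP to B3LYP-D3(BJ)/def2-TZVP//B3LYP-D3(BJ)/def2-SVP, in electronic energy in the gas phase, raises the barrier, counted from the reactant at its lowest located minimum, by 1.8 kcal/mol. That leaves a barrier in electronic energy above the reactant at its lowest located minimum at B3LYP-D3(BJ)/def2-TZVP//B3LYP-D3(BJ)/def2-SVP in the gas phase that comes to 28.6 kcal/mol. Beside it stands a reaction energy of -12.8 kcal/mol in electronic energy between the separate, relaxed molecules of the two sides at B3LYP-D3(BJ)/def2-TZVP//B3LYP-D3(BJ)/def2-SVP in the gas phase.

Next, go back to the basis set of the geometry and take the second method by name. Here going from B3LYP-D3(BJ)/def2-SVP to PBE0-D3(BJ)/def2-SVP//B3LYP-D3(BJ)/def2-SVP, in electronic energy in the gas phase, lowers the barrier, counted from the reactant at its lowest located minimum, by 1.4 kcal/mol. The single points yield a barrier in electronic energy above the reactant at its lowest located minimum at PBE0-D3(BJ)/def2-SVP//B3LYP-D3(BJ)/def2-SVP in the gas phase that comes to 25.5 kcal/mol. For the two sides of the reaction they yield a reaction energy of -22.8 kcal/mol in electronic energy between the separate, relaxed molecules of the two sides at PBE0-D3(BJ)/def2-SVP//B3LYP-D3(BJ)/def2-SVP in the gas phase.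

The third method remains, again on the same structures. Its single points put the ring against the open chain with a reaction energy of -23.2 kcal/mol in electronic energy between the separate, relaxed molecules of the two sides at ωB97X-D/def2-SVP//B3LYP-D3(BJ)/def2-SVP in the gas phase. For the saddle point the result is a barrier in electronic energy above the reactant at its lowest located minimum at ωB97X-D/def2-SVP//B3LYP-D3(BJ)/def2-SVP in the gas phase that comes to 27.9 kcal/mol.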